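Here is the step you have in front of you: `O=[C:8]=[CH:3]F.C[C:6]1=[CH:4]C1>>C[C@:6]12C[C@H:4]1[C@H:3](F)[C:8]2=O`. As drawn, from left to right, this step is a [2+2] cycloaddition of a ketene with an alkene to a cyclobutanone.

What sits on C3 and C8 in the ketene, `O=[C:8]=[CH:3]F`? C3 carries a fluorine and a hydrogen, and C8 carries the oxygen. And in the alkene, `C[C:6]1=[CH:4]C1`? C6 carries a methyl group and C4 a hydrogen. C6 and C4 are the two doubly bonded carbons of a three-membered ring, and a methylene carbon closes that ring. Now look at the product, `C[C@:6]12C[C@H:4]1[C@H:3](F)[C:8]2=O`. C3-C4 and C8-C6 are the new bonds, and you can read a four-membered ring off C3, C4, C6 and C8. What is gone? No bond is lost outright: C3-C8 drops to a single bond, and C6-C4 drops to a single bond. Where does the three-membered ring stand now? It shares C6-C4 with the four-membered ring. The product is drawn with defined stereocentres at C6, C4 and C3.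

The geometries come from B3LYP-D3(BJ)/def2-SVP and stay the same at both levels; a reaction energy is the difference between the separate, relaxed molecules of the two sides; the energies are electronic, in the gas phase. The reaction energy of this step is -59.9 kcal/mol at B3LYP/def2-SVP, -65.0 kcal/mol at B3LYP-D3(BJ)/def2-SVP; the shift is -5.1 kcal/mol. Within the class, over 85 counted steps, the median shift is -6.2 kcal/mol, with eight of ten between -7.5 kcal/mol and -5.0 kcal/mol; this step, one of those counted, lies inside that span. With a further step of this class in hand, the class's rule gives its reaction energy at B3LYP-D3(BJ)/def2-SVP as the one at B3LYP/def2-SVP less 6.2 kcal/mol, allowing 1.3 kcal/mol (how far the span above reaches from its median); such a margin covers the move from one level to the other and says nothing of the error left at the second. Applied to this step, the rule turns -59.9 kcal/mol into -66.1 kcal/mol (less 6.2 kcal/mol), against -65.0 kcal/mol at B3LYP-D3(BJ)/def2-SVP; the difference, 1.1 kcal/mol, is inside the margin.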